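The case is the step `C[C@H]1C[C:7](=[O:5])c2cc(-c3ccccc3)ccc21.[IrH+:6]<-1<-2<-3<-4<-5([N:4](S(=O)(=O)C)CC[NH2:1]1)<-[c-]1([c]5([c]2(C)[c]3([c]14C)C)C)C>>C[C@H]1C[C@@H:7]([OH:5])c2cc(-c3ccccc3)ccc21.[Ir+:6]<-1<-2<-3<-45([N:4](CC[NH:1]5)S(=O)(=O)C)<-[c]5([c]4(C)[c-]1([c]3([c]52C)C)C)C`, in which a methyl phenyl indanone meets an iridium hydride complex. Start at the methyl group of the indanone: it is bonded to a ring carbon of the five-membered ring, and a methylene carbon links that atom to C7, the carbonyl carbon bonded to O5. The five-membered ring is fused to a benzene ring, which carries the phenyl group. In the second molecule, H1 sits on N1, N1 is bonded to Ir6, and H6 sits on the metal itself. At the start Ir6 carries pentamethylcyclopentadienyl and a mesylated ethylenediamine. The charges drawn on the metal and on its ring cancel, and the complex is neutral. The step is a transfer of two hydrogens, one from iridium and one from nitrogen, to a carbonyl group. As the drawing has it, C7-H6 and O5-H1 form while Ir6-H6 and N1-H1 break. Both geometries and energies come from a neural network potential, OrbMol v2. At the start and at the end the two molecules make up one complex.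

The forecaster had the structures, the type of step, the method and a remark on the start, but no number. The forecaster read the start as a saturated iridium hydride, with the mesyl group drawing density from N4, making the metal somewhat more electrophilic and the proton on N1 more acidic, which favoured a hydrogen bond from H1 to O5. It judged the iridium-hydrogen bond sturdy, ready to give up H6 less readily than a lighter metal would, even with the electron-rich ring feeding the metal. It took C7 for only moderately electrophilic, as the carbon of an aryl ketone that loses conjugation on reduction, and it allowed the remote methyl-bearing carbon only slight steering. It pictured a concerted but asynchronous transfer, with the hydride leading and H1 following to oxygen at little further cost, and with the hydrogen bond already in place it looked for a modest barrier. For the end it weighed the new carbon-hydrogen bond and the alcohol against an unsaturated amido metal, helped by nitrogen donation and a lasting hydrogen bond from the alcohol to N1, and it found the gains and costs nearly cancelling, which left the step slightly uphill. It placed the saddle point somewhat late in hydride motion, with the metal-hydrogen bond stretched only modestly.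

The calculation begins with the hydride. C7-H6 is 1.27 Å at the transition state and 1.10 Å in the product form. On C7-H6 in the transition state the forecaster offered 1.50 Å, which is 0.23 Å too long. Ir6-H6 is 1.59 Å in the reactant form and 1.82 Å at the saddle point. On Ir6-H6 in the transition state the forecaster gave 1.74 Å, which is 0.08 Å too short. The proton comes next. N1-H1 moves from 1.02 Å in the reactant form to 1.21 Å at the saddle point, and O5-H1 is 0.97 Å in the product form. The saddle-point length of O5-H1 is left out, as the method fixes it less well. At the transition state the hydride lies nearer to carbon than to the metal but still bridges both, and the proton is on the move. At the transition state the angle Ir6-H6-C7 comes to 155°, and the angle N1-H1-O5 measures 167° at the saddle point. The frame around the moving hydrogens follows them. In the reactant form O5-C7 is 1.22 Å, at the transition state 1.31 Å, in the product form 1.41 Å. In the reactant form Ir6-N1 is 2.15 Å, at the transition state 2.09 Å, in the product form 1.97 Å, and Ir6-N4 runs from 2.13 Å through 2.10 Å in the transition structure to 2.02 Å.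

The energies come last. OrbMol v2 aims to copy ωB97M-V/def2-TZVPD, and a small network trained at this level on like steps corrected its electronic energies. Zero-point energy is left out of the electronic energies, and a hydrogen moves in this step. Energies are gas-phase electronic energy, counted from the first minimum. The profile holds a barrier of 23.1 kcal/mol. Just one starting arrangement and conformer of the partners was followed. Counted from the start, the final form is 9.8 kcal/mol higher, which leaves 13.3 kcal/mol for the reverse step. For the barrier the guess stood at 9.0 kcal/mol, 14.1 kcal/mol too low. On end minus start the forecaster gave 2.0 kcal/mol, which is 7.8 kcal/mol too low. The remaining steps of the cycle were not computed.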